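`Cl[C:4]#[N+:6][O-:3].FC(F)[C:5](C1CC1)=[O:7]`

Across six members of one ring-forming addition that differ only in the group on C4, which other quantity changes along with the barrier?

The bonds to be made and broken are read off the chloro member, `Cl[C:4]#[N+:6][O-:3].FC(F)[C:5](C1CC1)=[O:7]>>FC(F)[C@@:5]1(C2CC2)[O:3][N:6]=[C:4](Cl)[O:7]1`. C4-O7 forms and O3-C5 forms, and a ring closes through C4, N6, O3, C5 and O7. As drawn, no atom leaves: O7-C5 drops to a single bond, and C4-N6, drawn triple in the reactant, is drawn double in the product. The same bonds are drawn in all six members, and in each of them the reacting atoms form a ring of five atoms at the transition state.

The partner is the same throughout: the ketone `[O:7]=[C:5](C(F)F)C1CC1`, with a difluoromethyl group and a cyclopropyl ring on C5. What differs is the group on C4 of the other reactant, in which C4 is triply bonded to N6 and N6 carries O3. That group stands directly on an atom of the new ring, and it stays there in the product. It is joined to the atom that takes up O7, and that atom lies two bonds from O3, through N6.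

Read by the atom joined to C4, the members fall into three groups. Two bear a halogen there: the chloro member `[O-][N+]#CCl` and the bromo member `[O-][N+]#CBr`. Three bear a carbon: the trifluoromethyl member `[O-][N+]#CC(F)(F)F`, the methyl member `CC#[N+][O-]` and the vinyl member `C=CC#[N+][O-]`. The hydrogen member `C#[N+][O-]` bears a hydrogen.

How high is the climb in each member, and what moves with it: the reaction energy, the lengths of the two new bonds, or how evenly they change?

The level is ωB97M-V/def2-TZVP//B3LYP-D3(BJ)/def2-SVP in the gas phase, the energies are given in electronic energy and a barrier is counted from the separated molecules, unless something else is named. Start with the chloro and hydrogen groups on C4: the barrier in electronic energy above the separated molecules at ωB97M-V/def2-TZVP//B3LYP-D3(BJ)/def2-SVP in the gas phase for the chloro member, 9.0 kcal/mol, is lower than that for the hydrogen member, 15.0 kcal/mol. Next come the bromo and trifluoromethyl groups: the barrier in electronic energy above the separated molecules at ωB97M-V/def2-TZVP//B3LYP-D3(BJ)/def2-SVP in the gas phase for the bromo member, 10.7 kcal/mol, is lower than that for the trifluoromethyl member, 14.0 kcal/mol. The two remaining carbon groups give the last pair: the barrier in electronic energy above the separated molecules at ωB97M-V/def2-TZVP//B3LYP-D3(BJ)/def2-SVP in the gas phase for the methyl member, 10.0 kcal/mol, and that for the vinyl member, 9.8 kcal/mol, are about the same. Across the six members the calculation finds a range of 6.0 kcal/mol between the lowest and the highest value of the barrier in electronic energy above the separated molecules at ωB97M-V/def2-TZVP//B3LYP-D3(BJ)/def2-SVP in the gas phase in the series.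

Now the reaction energies. In rising order of the reaction energy in electronic energy between the separate, relaxed molecules of the two sides at ωB97M-V/def2-TZVP//B3LYP-D3(BJ)/def2-SVP in the gas phase: the chloro member, -46.8 kcal/mol; the bromo member, -43.5 kcal/mol; the trifluoromethyl member, -41.2 kcal/mol, and the methyl member, -40.7 kcal/mol, about the same; the vinyl member, -39.6 kcal/mol; the hydrogen member, -37.9 kcal/mol. Does the reaction energy go along with the barrier here?

Among the six members, in seven of the eight pairs that differ in both, the lower barrier in electronic energy above the separated molecules at ωB97M-V/def2-TZVP//B3LYP-D3(BJ)/def2-SVP in the gas phase goes with the lower reaction energy between the separate, relaxed molecules of the two sides, in the other one with the higher; in one further pair the barrier differs though the reaction energy does not.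

Now the two new bonds at the transition state, group by group. In the halogen members the optimised structures have 1.99 Å for C4-O7 and 2.15 Å for O3-C5 at the transition state of the chloro member, and 1.97 Å for C4-O7 and 2.13 Å for O3-C5 at the transition state of the bromo member. The carbon groups give 1.91 Å for C4-O7 and 2.24 Å for O3-C5 at the transition state of the trifluoromethyl member, 1.97 Å for C4-O7 and 2.08 Å for O3-C5 at the transition state of the methyl member and 1.97 Å for C4-O7 and 2.10 Å for O3-C5 at the transition state of the vinyl member. With a hydrogen on C4 the distances are 1.94 Å for C4-O7 and 2.16 Å for O3-C5 at the transition state of the hydrogen member. Does the C4-O7 distance at the transition state go along with the barrier?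

Among the six members, in every pair that differs in both, the lower barrier in electronic energy above the separated molecules at ωB97M-V/def2-TZVP//B3LYP-D3(BJ)/def2-SVP in the gas phase goes with the longer C4-O7 distance at the transition state; in four further pairs the barrier differs though that distance does not.

And the O3-C5 distance at the transition state?

Among the six members, in every pair that differs in both, the lower barrier in electronic energy above the separated molecules at ωB97M-V/def2-TZVP//B3LYP-D3(BJ)/def2-SVP in the gas phase goes with the shorter O3-C5 distance at the transition state; in three further pairs the barrier differs though that distance does not.

The bond orders are of Wiberg's kind, in the IAO basis, at B3LYP-D3(BJ)/def2-SVP. How far have the two new bonds come at the saddle point? The transition state is early in all six members. For the halogen groups, the two forming bonds have made 27% of their change in bond order on average at the transition state of the chloro member, and the two forming bonds have made 29% of their change in bond order on average at the transition state of the bromo member. For the carbon groups, the two forming bonds have made 29% of their change in bond order on average at the transition state of the trifluoromethyl member, the two forming bonds have made 30% of their change in bond order on average at the transition state of the methyl member, and the two forming bonds have made 31% of their change in bond order on average at the transition state of the vinyl member. With a hydrogen on C4, the two forming bonds have made 30% of their change in bond order on average at the transition state of the hydrogen member.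

How evenly do the two bonds change within each member? Three members come with a synchronicity of 1.00 at the transition state of the chloro member, a synchronicity of 0.99 at the transition state of the bromo member and a synchronicity of 0.99 at the transition state of the vinyl member. The remaining three come with a synchronicity of 0.95 at the transition state of the methyl member, a synchronicity of 0.94 at the transition state of the hydrogen member and a synchronicity of 0.89 at the transition state of the trifluoromethyl member. Bond by bond, at the transition state of the chloro member, O3-C5 and C4-O7 are about equally far along, and O3-C5 and C4-O7 are about equally far along at the transition state of the bromo member. In the same way, at the transition state of the vinyl member, O3-C5 and C4-O7 are about equally far along, and C4-O7 and O3-C5 are about equally far along at the transition state of the hydrogen member.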